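`O[C@@H]1C[C@@H:9]1[OH:7]`

How high is the barrier when this ring diol gives off hydrogen, and what do I allow for on a next step of its kind?

Begin with the drawing: the reacting carbon C9 carries the hydroxyl group O7-H7 and the hydrogen H9, and the ring carbon next to it bears a second hydroxyl group: `O[C@@H]1C[C@@H:9]1[OH:7]>>[H][H].O[C@@H]1C[C:9]1=[O:7]`. A hydrogen-hydrogen bond forms, a carbon-hydrogen bond breaks, a hydrogen-oxygen bond breaks and a carbon-oxygen single bond becomes a double bond: this step and the other members of its class, steps that start from one molecule, taken from two public data sets and computed anew, share this pattern of bonds. The sorting looks at the changing bonds and at which of them share an atom, at nothing beyond in the molecule; the members hold up to 9 non-hydrogen atoms.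

The reactant is a cyclopropane, a ring of three carbons whose third member is a methylene carbon. Read along the chain H9, C9, O7, H7: its two end atoms are the hydrogens that meet. C9-H9 breaks, O7-H7 breaks, H7-H9 forms and O7-C9 rises to a double bond, all in the same step. At the saddle point these reacting atoms form a ring of four atoms. One product is molecular hydrogen, `[H][H]`; the other is `[O:7]=[C:9]1C[C@H]1O`, a cyclopropanone in which C9 is a carbonyl carbon bearing no hydrogen and O7 is its carbonyl oxygen. C9 is a stereocentre as drawn in the reactant and is none in the product.

On geometries from B3LYP-D3(BJ)/def2-SVP throughout: electronic energies in the gas phase, with barriers from the minimum at the reactant end of the path. 97.6 kcal/mol at M06-2X/def2-TZVP, 96.0 kcal/mol at ωB97M-V/def2-TZVP: this step's barrier moves by -1.6 kcal/mol between the two. The class's own record, 106 steps computed alike: a median move of -1.8 kcal/mol, eight of ten from -2.7 kcal/mol to -1.4 kcal/mol: this step lies inside that span. The barrier at ωB97M-V/def2-TZVP of a next step computed alike is estimated by its barrier at M06-2X/def2-TZVP with the class's median added, give or take 0.9 kcal/mol: eight of ten or more of the counted steps lay inside. Left as it stands, this step's 97.6 kcal/mol at M06-2X/def2-TZVP lies 1.6 kcal/mol from its barrier at ωB97M-V/def2-TZVP; once the median is added the distance is 0.2 kcal/mol (the sum: 95.8 kcal/mol): within the allowance. This step is itself among the 106 steps counted.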